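Look at the drawing: `c12c([c:9]([O-:3])c(C)c(c1OC(C)(C)CC2)C)C#Cc1cc(OC)c(OC)cc1.[CH3:8][Cl:2]>>C1Cc2c(c(c(C)[c:9](c2C#Cc2ccc(OC)c(c2)OC)[O:3][CH3:8])C)OC1(C)C.[Cl-:2]`. O3 carries the negative charge of the substrate and sits on the ring carbon C9. One ring neighbour of C9 bears a methyl group, and the other bears the alkynyl group. In the chloromethane, C8 bears three hydrogens and Cl2. Which bonds have to change? The new bond O3-C8 forms, and C8-Cl2 breaks.

The change drawn is an SN2 attack on an alkyl halide by an aryloxide.

What would you expect from these structures? The forecaster reasoned that O3 would be a delocalized, fairly soft nucleophile. It reasoned that the charge would spread into the ring and the conjugated alkyne, and that this would make O3 less nucleophilic than an alkoxide. The two ring methyl groups and the ring oxygen should push density back, and that should partly offset the effect. The forecaster judged that the groups flanking O3 would add only slightly to the barrier. The forecaster expected entropy to add only a little to the electronic barrier. The forecaster reasoned that a strong carbon-oxygen bond would form and that chloride would be a good leaving group. The forecaster concluded that the step should be clearly exothermic. It concluded that the transition state should be somewhat early to central.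

Now you can turn to the saddle point: how long are the two bonds? The computed structure has O3-C8 of length 2.02 Å and C8-Cl2 at 2.23 Å at the saddle point. The forecast of 2.00 Å for O3-C8 lay 0.02 Å too short. The forecast of 2.13 Å for C8-Cl2 turned out 0.10 Å too short. Two further pictures give you the scale: the computation returns C8-Cl2 measuring 1.82 Å at the path's reactant end and O3-C8 at 1.45 Å at the end of the path.

Bond orders (Wiberg) and charges come from GFN2-xTB. How far have the two bonds changed at the transition state? Its structure carries a bond order of 0.37 for O3-C8 at the saddle point and a bond order of 0.49 for C8-Cl2. Which partner gives electrons? The substrate has given up charge at the transition state, and the chloromethane has taken up charge at the saddle point.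

The neural network potential OrbMol v2 yielded the energies and geometries. Gas-phase free energy (low modes after Grimme, 298 K, 1 atm) is meant, measured from the partners' complex, if nothing else is said. What is the barrier, then? The calculation returns a 14.2 kcal/mol barrier. The blind forecast of 17.0 kcal/mol for the barrier was 2.8 kcal/mol too high. The path was followed from a single initial conformer. The potential imitates ωB97M-V/def2-TZVPD.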